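`[CH:1]#[N+:9][O-:6].COC[C:3](C(F)F)=[O:2]`

The carbonyl carbon C3 carries a difluoromethyl group and a methoxymethyl group, and O2 is its carbonyl oxygen. In the other partner, C1 bears one hydrogen and is joined to N9, which has the formal positive charge, and N9 is joined to O6, which has the formal negative charge. As drawn, the step is `[CH:1]#[N+:9][O-:6].COC[C:3](C(F)F)=[O:2]>>COC[C@@:3]1(C(F)F)[O:6][N:9]=[CH:1][O:2]1`.

As drawn, from left to right, this step is a 1,3-dipolar cycloaddition of a nitrile oxide to a carbonyl group.

The new bonds are C1-O2 and O6-C3, while O2-C3 drops to a single bond and C1-N9 drops from a triple to a double bond. The product holds a five-membered ring of C3, O6, N9, C1 and O2. How high is the barrier to this ring? What number does that word stand for in each kind of energy, and where does the count start?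

The bare electronic energy comes first. The level is ωB97M-V/def2-TZVP//B3LYP-D3(BJ)/def2-SVP in the gas phase and the energies are given in electronic energy, unless something else is named; a barrier is counted from the separated molecules. The calculation gives a 12.8 kcal/mol barrier in electronic energy above the separated molecules at ωB97M-V/def2-TZVP//B3LYP-D3(BJ)/def2-SVP in the gas phase.

What do the further terms make of this? Zero-point energy is the next one, and the step carries a 14.5 kcal/mol barrier in electronic energy with zero-point energy above the separated molecules at ωB97M-V/def2-TZVP//B3LYP-D3(BJ)/def2-SVP in the gas phase. Enthalpy brings a 13.3 kcal/mol barrier in enthalpy above the separated molecules at ωB97M-V/def2-TZVP//B3LYP-D3(BJ)/def2-SVP in the gas phase.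

What, then, is a free energy of activation? It is the difference between the saddle point and its starting point that enters the rate constant of the step. The harmonic treatment brings a 26.3 kcal/mol barrier in free energy (harmonic, 1 atm) above the separated molecules at ωB97M-V/def2-TZVP//B3LYP-D3(BJ)/def2-SVP in the gas phase. The treatment of the low modes is the next choice, with a 26.3 kcal/mol barrier in free energy (low modes after Grimme, 1 atm) above the separated molecules at ωB97M-V/def2-TZVP//B3LYP-D3(BJ)/def2-SVP in the gas phase. The standard state comes last, and here the step has a 24.4 kcal/mol barrier in free energy (low modes after Grimme, 1 M) above the separated molecules at ωB97M-V/def2-TZVP//B3LYP-D3(BJ)/def2-SVP in the gas phase.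

From where is the barrier counted? In electronic energy, a second starting point gives the step a 16.4 kcal/mol barrier in electronic energy above the complex of the two partners at ωB97M-V/def2-TZVP//B3LYP-D3(BJ)/def2-SVP in the gas phase. In free energy it has an 18.9 kcal/mol barrier in free energy (low modes after Grimme, 1 M) above the complex of the two partners at ωB97M-V/def2-TZVP//B3LYP-D3(BJ)/def2-SVP in the gas phase. Counted from the complex of the two partners the barrier in electronic energy at B3LYP-D3(BJ)/def2-SVP in the gas phase is 5.2 kcal/mol higher than counted from the separated molecules. Keep basis-set superposition in mind: with a double-zeta basis, partners that sit close use each other's basis functions, so the complex and the saddle point both come out a few kcal/mol too low relative to the separated molecules.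

Where does the step lead? The path has a reaction energy in electronic energy between the minima at the two ends of the path at B3LYP-D3(BJ)/def2-SVP in the gas phase that comes to -29.8 kcal/mol. It also has a reaction energy in electronic energy between the minima at the two ends of the path at ωB97M-V/def2-TZVP//B3LYP-D3(BJ)/def2-SVP in the gas phase that comes to -37.3 kcal/mol.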